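`O=C1CC[N+:9](=[CH2:3])[N-:5]1.FC(F)(F)[C:8]#[CH:6]>>O=C1CC[N:9]2[CH2:3][C:8](C(F)(F)F)=[CH:6][N:5]12`

`O=C1CC[N+:9](=[CH2:3])[N-:5]1.CS[C:8]#[CH:6]>>CS[C:8]1=[CH:6][N:5]2C(=O)CC[N:9]2[CH2:3]1`

The two reactions shown share their class: either one, taken from left to right as drawn, is a 1,3-dipolar cycloaddition of an azomethine imine to an alkyne.

The trifluoromethyl member and the methylthio member have one and the same azomethine imine on the left-hand side, drawn as a five-membered ring that holds a carbonyl group and two adjacent nitrogen atoms. In this molecule N9 carries the positive formal charge and a double bond to the methylene carbon C3, while N5 carries the negative formal charge. Its partner on the left-hand side is a terminal alkyne, with C6 as the carbon that bears hydrogen and C8 as the carbon that bears the substituent. The right-hand side of each reaction is one neutral molecule, drawn as two five-membered rings that share the nitrogen-nitrogen bond. Two bonds are new there: C3-C8 forms, and N5-C6 forms. C3-N9 drops to a single bond, and C8-C6 drops to a double bond. No link between two atoms is gone, and the two formal charges are absent from the right-hand side. The one group that is changed is the trifluoromethyl group of the trifluoromethyl member, which is the methylthio group in the methylthio member. On each side it stands directly on C8, an atom whose bonds change, and in the product C8 is bonded to both C3 and C6.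

The four numbers rest on the structures optimised in the gas phase; a reaction energy is, for both members, the difference between the separate, relaxed molecules of the two sides, left-hand side subtracted from right-hand side; reaction energies are ranked with their signs, the more negative being the lower, and not ranked at 1.0 kcal/mol or less apart; the level B3LYP-D3(BJ)/def2-SVP and electronic energy are common to the four reaction energies.

In the gas phase the reaction energy of the trifluoromethyl member is -68.7 kcal/mol and that of the methylthio member -61.9 kcal/mol, so that the trifluoromethyl member lies 6.8 kcal/mol lower.

Taken in a conductor-like polarizable continuum model of acetonitrile, the reaction energy is -60.7 kcal/mol in the trifluoromethyl member's case and -53.9 kcal/mol in the methylthio member's, so that the trifluoromethyl member lies 6.8 kcal/mol lower.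

Run the methylthio member's reaction forwards and the trifluoromethyl member's backwards, on paper: the energy of that exchange is the methylthio member's reaction energy less the trifluoromethyl member's.

The step from the gas phase to the conductor-like model of acetonitrile changes the reaction energy of the trifluoromethyl member by +8.0 kcal/mol and that of the methylthio member by +8.0 kcal/mol; the difference is +6.8 kcal/mol both times: unchanged to the tenth.

In this class, where 263 pairs of 257 reactions are counted, a reaction energy shifts by 5.7 kcal/mol in the median, a difference by 0.6 kcal/mol (sizes only); eight in ten differences change by 1.3 kcal/mol at most; 197 pairs can be ranked in the gas phase, and in the conductor-like model of acetonitrile the ranking is unchanged in 179, reversed in none and lost, as too close, in 18; this pair is one of the pairs counted for the class.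

For one more pair from the class, the difference in the gas phase serves as the estimate in the conductor-like model of acetonitrile, to within 1.3 kcal/mol eight times out of ten; the lower member stays the lower in 179 of 197 pairs that can be ranked; a difference changes by 0.6 kcal/mol in the median, a reaction energy on its own shifts by 5.7 kcal/mol: at least twice as much; the 1.3 kcal/mol reflects how the differences scatter, not how accurate the continuum model is.

In this pair the difference is the same to the tenth at both settings, within the rule's 1.3 kcal/mol; and the trifluoromethyl member keeps the lower reaction energy from the gas phase to the conductor-like model of acetonitrile.

How often such an estimate holds was counted on some computed cases of the class; for further cases it may hold less often.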